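The forecaster thought at once of an intramolecular cycloaddition between a diene and an alkene within one chain. The chain is `COC/[CH:2]=[CH:7]/COC/[CH:6]=[CH:9]/[CH:8]=[CH2:4]`. In it C6, C9, C8 and C4 make up a conjugated four-carbon unit that ends in the methylene carbon C4. C2 and C7 share the other double bond. C2 bears a methoxymethyl group, and C7 is joined to C6 through a methylene, an ether oxygen and a further methylene.

What must happen can be read from the product `COC[C@H:2]1[CH2:4][CH:8]=[CH:9][C@H:6]2COC[C@@H:7]21`. C4-C2 forms and C6-C7 forms. C4-C8, C9-C6 and C2-C7 each drop to a single bond, and C8-C9 rises to a double bond. The product holds a six-membered carbocycle fused to a five-membered ring that contains the ether oxygen. The path treated here is the trans one.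

How high would the barrier be? The forecaster reasoned that neither partner carries a group that would push the barrier down. It reasoned that only the tether and ordinary six-electron bonding would help. It also expected the trans arrangement through a short tether to cost something extra, so the barrier should lie a little above that of a plain thermal cycloaddition.

How long would the two new bonds be at the saddle point? The forecaster pictured both forming in one event but unevenly. It reasoned that the tether would keep C6 and C7 near each other, so C6-C7 should be the shorter contact. It expected C4-C2 to be the longer one, because the forecaster thought the chain end at C4 would be unconstrained.

Where on the way would the transition state lie? The forecaster judged both contacts to be well away from product bond lengths yet inside van der Waals contact. From that the forecaster concluded that the transition state would be central.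

Now the geometry of the optimised saddle point, beginning with the bond at the free end of the diene. The structure has C4-C2 measuring 2.34 Å at the transition state, against C4-C2 measuring 1.55 Å at the product end of the path. On this distance, the blind forecast of 2.35 Å for C4-C2 at the transition state came out 0.01 Å too long, which counts as a hit.

The bond beside the tether comes next. Here the saddle point shows C6-C7 measuring 2.17 Å, and the finished bond is C6-C7 measuring 1.53 Å at the product end of the path. The blind forecast of 2.20 Å for C6-C7 at the transition state came out 0.03 Å too long, which counts as a hit.

The energy of the climb is the next question, and a convention is needed for it: what follows is electronic energy at ωB97X-D/def2-TZVP on geometries from B3LYP-D3(BJ)/def2-SVP in the gas phase wherever nothing else is named, with each barrier counted from the minimum at the reactant end of the path. The calculation gives a barrier in electronic energy above the minimum at the reactant end of the path at ωB97X-D/def2-TZVP//B3LYP-D3(BJ)/def2-SVP in the gas phase that comes to 24.2 kcal/mol. As to that height, the blind forecast of 27.5 kcal/mol for the barrier in electronic energy above the minimum at the reactant end of the path at ωB97X-D/def2-TZVP//B3LYP-D3(BJ)/def2-SVP in the gas phase came out 3.3 kcal/mol too high. The step ends with a -41.1 kcal/mol reaction energy in electronic energy between the minima at the two ends of the path at ωB97X-D/def2-TZVP//B3LYP-D3(BJ)/def2-SVP in the gas phase.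

What remains is how far the bonding has come at the saddle point. A word on terms: by bond order is meant the Wiberg bond order in the IAO basis, by charge the IAO charge, at B3LYP-D3(BJ)/def2-SVP. The two new contacts carry a C4-C2 bond order of 0.33 at the transition state and a C6-C7 bond order of 0.35. Among the bonds of the old pi system the computed structure has a C4-C8 bond order of 1.54, a C9-C6 bond order of 1.47 and a C2-C7 bond order of 1.49, while the middle bond of the diene shows a C8-C9 bond order of 1.37. Expressed as progress, the two forming bonds have made 34% of their change in bond order on average. Concerning the place of the saddle point on the path, the blind forecast that the transition state would be central does not hold: this is an early transition state.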